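`CC(C)[C:3]([C:6](C)=[O:9])=[C:10]=[O:8].C1C[C:4](=[O:7])C1`

Read from the drawing, an isopropyl group and an acetyl group sit on the ketene carbon C3, and a cyclobutane ring carries the carbonyl carbon C4: `CC(C)[C:3]([C:6](C)=[O:9])=[C:10]=[O:8].C1C[C:4](=[O:7])C1>>CC(C)[C:3]1=[C:6](C)[O:9][C:4]2(CCC2)[O:7][C:10]1=[O:8]`. As drawn, from left to right, this step is a [4+2] cycloaddition of an alpha-oxoketene with a carbonyl compound to a 1,3-dioxin-4-one.

What are the molecules on the two sides? On the left stands the ketene, in which C3 is doubly bonded to C10, and the acetyl carbon C6 bears a methyl group and the carbonyl oxygen O9. Beside it stands cyclobutanone, with C4 doubly bonded to O7. On the right stands one molecule, with a six-membered ring of C3, C6, O9, C4, O7 and C10, and C10 bears the carbonyl oxygen O8.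

Which bonds are new on the right? O9-C4 forms and C10-O7 forms, so two bonds form, each between a carbon and an oxygen.

Which bonds are gone? None of the drawn bonds breaks. O9-C6, C3-C10 and C4-O7 each drops to a single bond, and C6-C3 rises to a double bond.

What stands at the reacting atoms on the right? C4 is a spiro carbon, bonded to the ring oxygens O9 and O7 and shared with the four-membered ring. The methyl group on C6 and the isopropyl group on C3 stand at the two ends of the ring's carbon-carbon double bond.

Throughout this class two molecules become one; the geometries, the harmonic frequencies and the energies all come from one level, B3LYP-D3(BJ)/def2-SVP in the gas phase; the two reaction energies told here are taken between the separate, relaxed molecules of the two sides, as the product side's energy less the reactant side's. This step has an electronic reaction energy of -29.5 kcal/mol; with zero-point energy it stands at -24.3 kcal/mol: a correction of +5.2 kcal/mol. Every vibration keeps some energy even at absolute zero, its zero-point energy; where two molecules join, part of their translation and rotation turns into new vibrations, which add to the product side's zero-point energy. Over all 22,029 computed steps in which two molecules become one, whatever their class, none larger than 28 non-hydrogen atoms, +4.5 kcal/mol is the median correction, and from +3.4 kcal/mol to +5.6 kcal/mol lie four in five; so a step of no known class is estimated by its electronic reaction energy plus 4.5 kcal/mol, with 1.1 kcal/mol as the margin. That count is mostly of cycloadditions, though, and a whole class of any kind can lie outside its margin. In this one class 473 steps are counted: median correction +5.1 kcal/mol, four fifths of them between +4.4 kcal/mol and +6.4 kcal/mol; the step told here stands inside that range. The reaction energy with zero-point energy of a further step of this class is estimated by its electronic reaction energy plus 5.1 kcal/mol, the margin being 1.3 kcal/mol, that range's farthest reach from its median; both margins are on the correction between the two kinds of energy, neither on the level's own error. On this step, by the count of molecules alone, -29.5 kcal/mol plus 4.5 kcal/mol gives -25.0 kcal/mol, 0.7 kcal/mol from the computed -24.3 kcal/mol: inside the count's margin of 1.1 kcal/mol. The class's rule yields -29.5 kcal/mol plus 5.1 kcal/mol, that is -24.4 kcal/mol, and leaves 0.1 kcal/mol to the computed -24.3 kcal/mol: inside the class's margin of 1.3 kcal/mol; of the two the class's rule lands nearer.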